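`O=[N+]([O-])/[CH:6]=[CH:7]/[CH2:3][B:2]1OCCO1`

A nitro group sits on C6 and a boron atom, B2, sits on C3 in the step as drawn: `O=[N+]([O-])/[CH:6]=[CH:7]/[CH2:3][B:2]1OCCO1>>O=[N+]([O-])[C@H:6]([CH:7]=[CH2:3])[B:2]1OCCO1`.

The step drawn here, read from left to right, is a 1,3-borotropic shift of an allylboron compound.

What is the reactant? It is a single molecule, `O=[N+]([O-])/[CH:6]=[CH:7]/[CH2:3][B:2]1OCCO1`, built on a chain of three carbons, C6, C7 and C3. C6 and C7 share a double bond and carry one hydrogen each. The nitro group on C6 and C3 on C7 are drawn trans across that double bond. C3 is a methylene carbon, joined to C7 and to B2.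

What surrounds the boron? B2 bears C3 and two oxygen atoms. The five-membered ring holds the boron, these two oxygens and two methylene carbons. None of the bonds of this ring stands among those that change, and it is the same ring on both sides of the reaction.

Which bonds change? The boron passes from one end of the three-carbon chain to the other. The B2-C3 bond breaks and the new B2-C6 bond forms. In the same step, C7-C6 drops to a single bond and C3-C7 rises to a double bond. The nitro group stays on C6 throughout.

What is new in the product? In `[CH2:3]=[CH:7][C@H:6]([B:2]1OCCO1)[N+](=O)[O-]`, C7 and C3 make up a vinyl group that ends in a methylene carbon, C3. C6 now bears four different groups: the nitro group, the boron, the vinyl group and one hydrogen. It is drawn as a stereocentre of one configuration.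

The geometries come from B3LYP-D3(BJ)/def2-SVP; the barriers, electronic energies in the gas phase, count from the reactant at its lowest located minimum.

+1.8 kcal/mol: by so much this step's barrier moves from M06-2X/def2-TZVP, 39.4 kcal/mol, to ωB97M-V/def2-TZVP, 41.2 kcal/mol.

Among the 131 steps of its class computed alike the median move is +1.5 kcal/mol; between +1.2 kcal/mol and +1.8 kcal/mol lie eight of ten: this step lies at the upper edge of that span.

In eight of ten or more of these steps the class's median, added to the barrier at M06-2X/def2-TZVP, gave the barrier at ωB97M-V/def2-TZVP to within 0.3 kcal/mol: on a next step of the class computed alike allow for that much.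

This step's own sum, 40.9 kcal/mol, misses its barrier at ωB97M-V/def2-TZVP by 0.3 kcal/mol: within the allowance; with nothing added the two barriers lie 1.8 kcal/mol apart; this step is itself among the 131 steps counted.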